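Which bonds have to be made and which broken in `C[C@@:3]12[N:2]=[N:10][C@@H:5](C(C3CC3)=[CH:8]1)[N:1]=[N:6]2>>C[c:3]1[n:2][n:10][cH:5]c(C2CC2)[cH:8]1.[N:1]#[N:6]`? The step drawn here, read from left to right, is a retro-Diels-Alder loss of dinitrogen from the bicyclic adduct of an azine and an alkyne. Read the labels and you find two bonds to break, C3-N6 and N1-C5, and no pair of atoms that is apart on the left and joined on the right. What is the molecule on the left? You have `C[C@:3]12[CH:8]=C(C3CC3)[C@H:5]([N:10]=[N:2]1)[N:1]=[N:6]2`, with C3 and C5 as its bridgeheads and three bridges of two atoms each: N2 and N10, N1 and N6, and C8 with the carbon that bears the cyclopropyl group. And what stands on the right? You have two molecules. One is `[N:1]#[N:6]`, dinitrogen, built from the bridge N1 and N6. The other is `C[c:3]1[cH:8]c(C2CC2)[cH:5][n:10][n:2]1`, a pyridazine, whose six-membered ring consists of C3, C5 and the two remaining bridges. Now look at the bonds that join the same atoms on both sides. N6-N1, a double bond on the left, is a triple bond on the right. N10-N2, a double bond on the left, is a ring bond of the pyridazine on the right. C3-N2, C3-C8 and C5-N10, single bonds on the left, gain double-bond character in the new ring. What sits at the reacting atoms? You find a methyl group on C3 and a hydrogen on C5, and the cyclopropyl group stands on the ring carbon between C5 and C8. The two reaction energies told here are taken between the separate, relaxed molecules of the two sides, as the product side's energy less the reactant side's; the class is one in which one molecule becomes two; the geometries, the harmonic frequencies and the energies all come from one level, B3LYP-D3(BJ)/def2-SVP in the gas phase. In electronic energy the reaction energy is -59.5 kcal/mol, with zero-point energy -62.0 kcal/mol: this step's correction comes to -2.5 kcal/mol. Every vibration keeps some energy even at absolute zero, its zero-point energy, and the correction is the change of that energy; one molecule ends as two, so some vibrations have turned into free motion, and the product side holds less zero-point energy. Over all 8,900 computed steps in which one molecule becomes two, whatever their class, none larger than 27 non-hydrogen atoms, -3.7 kcal/mol is the median correction, and from -5.0 kcal/mol to -2.4 kcal/mol lie four in five; so the rule by the count of molecules reads, for a step of no known class: its electronic reaction energy less 3.7 kcal/mol, with 1.3 kcal/mol as the margin. Taken by itself, this class has 54 counted steps with a median correction of -2.4 kcal/mol, and -2.5 kcal/mol to -2.2 kcal/mol holds four in five; this step's own correction lies at the lower end of that range. With the class known, take 2.4 kcal/mol off a further step's electronic reaction energy to get the one with zero-point energy, with a margin of 0.2 kcal/mol, that range's farthest reach from its median, which covers at least four in five of the counted steps; neither margin says how accurate a reaction energy is at this level: each measures the spread of the correction. The rule by the count of molecules, worked on this step, gives -63.2 kcal/mol where the calculation has -62.0 kcal/mol: 1.2 kcal/mol apart, inside that rule's margin of 1.3 kcal/mol. The class's rule yields -59.5 kcal/mol less 2.4 kcal/mol, that is -61.9 kcal/mol, and leaves 0.1 kcal/mol to the computed -62.0 kcal/mol: inside the class's margin of 0.2 kcal/mol; here the class's rule comes nearer.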